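Which bonds change in the step `O=C/[CH:6]=[CH:2]/C(F)(F)F.FC(F)(F)[C:5](=[O:3])[O:4][OH:9]>>O=C[C@@H:6]1[C@@H:2](C(F)(F)F)[O:9]1.FC(F)(F)[C:5]([OH:3])=[O:4]`, and how high is its barrier?

Three bonds have to be made and two broken: C6-O9, C2-O9 and H9-O3 form, while O9-H9 and O9-O4 break. C6 and C2 are the two alkene carbons of `O=C/[CH:6]=[CH:2]/C(F)(F)F`. C6 carries the aldehyde group and C2 carries the trifluoromethyl group. In the peroxy acid `FC(F)(F)[C:5](=[O:3])[O:4][OH:9]`, C5 carries the second trifluoromethyl group and holds O3 by a double bond. C5 is also joined to O4, O4 to O9, and O9 to H9.

Take the alkene partner next. O9 starts with bonds to O4 and H9 and ends with bonds to C6 and C2. C6, C2 and O9 therefore make the three-membered ring of the epoxide `O=C[C@H:6]1[O:9][C@@H:2]1C(F)(F)F`, and C6-C2 drops to a single bond. The aldehyde group stays on C6 and the trifluoromethyl group stays on C2.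

Now take the acid partner. H9 goes to O3, and C5-O3 drops to a single bond. O4 gives up its link to O9, and O4-C5 rises to a double bond. The two oxygens on C5 thus exchange roles: in the carboxylic acid `[O:4]=[C:5]([OH:3])C(F)(F)F`, O3 is the hydroxy oxygen and O4 is the carbonyl oxygen.

A count of valences closes the bookkeeping. O3, O4 and O9 each have two bonds on both sides of the arrow, and C5, C2 and C6 each have four. None of the bonds within the aldehyde group or the two trifluoromethyl groups changes. The next question is how high the barrier of this step stands.

Each number in a solvent rests on single points at the gas-phase geometries, in electronic energy at B3LYP-D3(BJ)/def2-SVP, and is set against the gas phase; the barrier is counted from the complex of the two partners; up to 0.5 kcal/mol counts as about the same. For this step, the calculation gives a barrier of 22.0 kcal/mol in the gas phase. Acetonitrile lowers the barrier by 2.8 kcal/mol in the conductor-like model and lowers it by 2.6 kcal/mol in SMD. Toluene lowers the barrier by 1.5 kcal/mol in the conductor-like model and lowers it by 1.0 kcal/mol in SMD. Of the two solvents in the conductor-like model, acetonitrile gives the lower barrier, by 1.3 kcal/mol. By charge is meant the IAO charge. The named atoms, as drawn, are the alkene carbons C2 and C6, the carbon C5 with its oxygens O3 and O4, and the oxygen O9 with its hydrogen H9; at them C6-O9, C2-O9 and H9-O3 form, O9-H9 and O9-O4 break, C6-C2 and C5-O3 drop to single bonds, and O4-C5 rises to a double bond. The named atoms bear about as much charge, whatever its sign, at the transition state as at the reactant end of the path. Of every 100 steps computed alike whose named atoms bear about as much charge, signs aside, at the transition state, acetonitrile in the conductor-like model lowers the barrier in 46, leaves it about the same in 36 and raises it in 18: this step is one of the 46 with the lower barrier; in SMD acetonitrile lowers this step's barrier.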